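`N[C:1]1([OH:8])OO[C:7](=O)[O:4]1`

Look at the bonds before anything else. C7-O8 forms, while C7-O4 breaks and C1-O8 breaks. You can read this off the labelled reaction, `N[C:1]1([OH:8])OO[C:7](=O)[O:4]1>>N[C:1](OO[C:7](=O)[OH:8])=[O:4]`. In the reactant `N[C:1]1([OH:8])OO[C:7](=O)[O:4]1` the carbon C1 carries an amino group and the hydroxyl oxygen O8, and it belongs to a five-membered ring. That ring also holds a peroxide link, the carbonyl carbon C7 and the oxygen O4. What becomes of the ring? Cutting C7-O4 opens it, and the product `N[C:1](=[O:4])OO[C:7](=O)[OH:8]` is an open chain in which the peroxide link still joins C1 and C7. The hydroxyl group leaves C1 and ends up on C7. The bond C1-O4 rises to a double bond. At the saddle point the reacting atoms C1, O8, C7 and O4 form a ring of four atoms.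

Where do the geometries come from? The saddle point and the minima on both sides were optimised at B3LYP-D3(BJ)/def2-SVP, and every other level named below is a single point on those structures. One convention before any energy: what follows is electronic energy at B3LYP-D3(BJ)/def2-SVP in the gas phase wherever nothing else is named, with each barrier counted from the minimum at the reactant end of the path.

How high is the barrier for moving a hydroxyl group across such a ring, and how does the number depend on the level you quote it at? For the barriers themselves, the barrier in electronic energy above the minimum at the reactant end of the path in the gas phase, always with the saddle point and the minima on both sides as optimised at B3LYP-D3(BJ)/def2-SVP, comes to 50.8 kcal/mol at B3LYP-D3(BJ)/def2-SVP, 50.8 kcal/mol at B3LYP/def2-SVP, 53.2 kcal/mol at M06-2X/def2-TZVP and 50.5 kcal/mol at ωB97M-V/def2-TZVP.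

And the energy of the open chain against the ring? At the geometry's own level you get a reaction energy of -11.8 kcal/mol in electronic energy between the minima at the two ends of the path at B3LYP-D3(BJ)/def2-SVP in the gas phase. Next stands a reaction energy of -12.3 kcal/mol in electronic energy between the minima at the two ends of the path at B3LYP/def2-SVP//B3LYP-D3(BJ)/def2-SVP in the gas phase. The third level yields a reaction energy of -7.8 kcal/mol in electronic energy between the minima at the two ends of the path at M06-2X/def2-TZVP//B3LYP-D3(BJ)/def2-SVP in the gas phase. The fourth yields a reaction energy of -7.6 kcal/mol in electronic energy between the minima at the two ends of the path at ωB97M-V/def2-TZVP//B3LYP-D3(BJ)/def2-SVP in the gas phase.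

Now set each barrier against the geometry's own level, in the same order. In electronic energy in the gas phase, the change from B3LYP-D3(BJ)/def2-SVP to B3LYP/def2-SVP//B3LYP-D3(BJ)/def2-SVP moves the barrier, counted from the minimum at the reactant end of the path, by 0.0 kcal/mol, which counts as about the same. In electronic energy in the gas phase, the change from B3LYP-D3(BJ)/def2-SVP to M06-2X/def2-TZVP//B3LYP-D3(BJ)/def2-SVP raises the barrier, counted from the minimum at the reactant end of the path, by 2.4 kcal/mol. In electronic energy in the gas phase, the change from B3LYP-D3(BJ)/def2-SVP to ωB97M-V/def2-TZVP//B3LYP-D3(BJ)/def2-SVP moves the barrier, counted from the minimum at the reactant end of the path, by 0.3 kcal/mol, which counts as about the same.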